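`C1(C(=CC(=O)c2n(C)c(C)c([CH:8]=[O:3])c21)OC)=O.[CH:5]1=[C:4]([N:11]2CCC[C@H]2[C:2]([OH:7])=O)CCOC1`

The structures as drawn put a formyl group, C8 and O3, on the pyrrole ring of the substrate, beside a ring carbon that bears a methyl group, and a carbon-carbon double bond, C4 and C5, on the nitrogen N11 of the pyranone proline enamine, whose proline unit carries a carboxylic acid with C2, O7 and H7 on the carbon next to N11: `C1(C(=CC(=O)c2n(C)c(C)c([CH:8]=[O:3])c21)OC)=O.[CH:5]1=[C:4]([N:11]2CCC[C@H]2[C:2]([OH:7])=O)CCOC1>>n1(C)c2C(C=C(C(c2c(c1C)[C@@H:8]([OH:3])[C@H:5]1/[C:4](CCOC1)=[N+:11]1\CCC[C@H]1[C:2](=O)[O-:7])=O)OC)=O`. In kind, the step is an addition of a proline enamine to an aldehyde. Two bonds form, C8-C5 and O3-H7, and one breaks, H7-O7. C4-C5 drops to a single bond, N11-C4 becomes a double bond and C8-O3 drops to a single bond. The product carries a formal positive charge on N11 and a formal negative charge on O7.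

From the structures one would expect C5 to attack C8 and the acid to hand H7 to O3. The forecaster thought that the pyrrole nitrogen should lower the electrophilicity of the aldehyde and that the fused quinone should partly offset this. It judged that the ring oxygen should slightly reduce the nucleophilicity of the enamine. The forecaster argued that a weak contact between acid and aldehyde and dispersion between the partners should offset much of the intrinsic barrier. It reasoned that separating charge in the gas phase should be costly. The forecaster expected the closeness of the charges, a contact from the new hydroxyl group to the carboxylate and a carbon-carbon sigma bond in place of a carbon-oxygen pi bond to outweigh that cost.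

Turning to energies, counting starts at the isolated molecules, in gas-phase electronic energy, unless noted. Behind both energies and geometries stands OrbMol v2, which is a neural network potential. This step has a barrier that comes to 4.2 kcal/mol above the isolated molecules, in electronic energy. The blind forecast of 4.0 kcal/mol for the barrier in electronic energy above the isolated molecules came out 0.2 kcal/mol too low. The barrier rests on one starting conformer.

Free energy is the next kind to place. The treatment of low modes after Grimme gives each vibration an entropy between that of a harmonic oscillator and that of a free rotor, closer to the rotor the softer the vibration, while zero-point energy and enthalpy stay harmonic. With this treatment the step shows a barrier that comes to 19.1 kcal/mol above the separate molecules, in free energy (298 K and 1 atm, low modes after Grimme). Put as a shift, on the scale of free energy, the barrier counted from the separated molecules stands 14.9 kcal/mol above its value in electronic energy.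

The count also has a second zero. On that zero this step has a barrier that comes to 19.4 kcal/mol above the complex of both partners, in electronic energy. From the complex of the two partners the electronic barrier is 15.2 kcal/mol higher than from the separated molecules. In free energy the same zero gives a barrier that comes to 19.3 kcal/mol above the two partners' complex, in free energy.

What remains is where the step leads. This reaction has a -12.0 kcal/mol reaction energy between the separate, relaxed molecules of both sides, in electronic energy. The blind forecast of -10.0 kcal/mol for the reaction energy in electronic energy between the separated, relaxed molecules of the two sides lay 2.0 kcal/mol too high. The calculation also shows a 3.1 kcal/mol reaction energy between the path's two minima (a count that starts at the reactant complex), in electronic energy. The potential approximates ωB97M-V in def2-TZVPD. A shift fitted to DFT on related steps lowered the energy of the saddle point by three tenths of a kcal/mol. The electronic energies hold no zero-point energy, and a hydrogen moves in this step.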